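Start with what is drawn: `Br[c:8]1[cH:6][cH:2]o[cH:7]1.Fc1ccc([CH:1]=[O:4])cc1>>Fc1ccc([C@@H:1]2[C@@H:2]3O[C@@H:7]([C:8](Br)=[CH:6]3)[O:4]2)cc1`. On the left you have a furan ring with bromine on C8. C7 is the ring carbon next to C8, and the ring oxygen stands between C7 and C2, so both of these carbons carry that oxygen. C6 bears hydrogen only. In the aldehyde, C1 carries a hydrogen and the fluorophenyl group, and O4 is the carbonyl oxygen.

As drawn, from left to right, this step is a hetero-Diels-Alder reaction of a diene with a heterodienophile.

Which bonds change? C2-C1 and C7-O4 are the new bonds. C6-C8 rises to a double bond, and C2-C6, C8-C7 and C1-O4 each drop to a single bond. At the transition state the reacting atoms form a ring of six atoms, and its shape is exo.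

How high is the climb to that saddle point? And when somebody quotes "the barrier", which number do they mean? For the energies, take the setting, unless another is named: electronic energy, ωB97M-V/def2-TZVP//B3LYP-D3(BJ)/def2-SVP, the gas phase, with a barrier measured from the separated molecules. The calculation finds a barrier of 26.5 kcal/mol above the separated molecules, in electronic energy at ωB97M-V/def2-TZVP//B3LYP-D3(BJ)/def2-SVP in the gas phase.

Now walk from one kind of energy to the next. What does zero-point energy do? Going from electronic energy to electronic energy with zero-point energy at B3LYP-D3(BJ)/def2-SVP in the gas phase raises the barrier, counted from the separated molecules, by 1.3 kcal/mol. The matching figure is a barrier of 27.8 kcal/mol above the separated molecules, in electronic energy with zero-point energy at ωB97M-V/def2-TZVP//B3LYP-D3(BJ)/def2-SVP in the gas phase.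

And enthalpy? Going from electronic energy to enthalpy at B3LYP-D3(BJ)/def2-SVP in the gas phase moves the barrier, counted from the separated molecules, by 0.7 kcal/mol: the two values count as about the same. Here you read a barrier of 27.2 kcal/mol above the separated molecules, in enthalpy at ωB97M-V/def2-TZVP//B3LYP-D3(BJ)/def2-SVP in the gas phase.

The free energy of activation is the free energy of the saddle point minus that of the separated reactants, each taken in its standard state. What does that come to here? The calculation arrives at a barrier of 41.0 kcal/mol above the separated molecules, in free energy (harmonic, 1 atm) at ωB97M-V/def2-TZVP//B3LYP-D3(BJ)/def2-SVP in the gas phase. Going from electronic energy to free energy (harmonic, 1 atm) at B3LYP-D3(BJ)/def2-SVP in the gas phase raises the barrier, counted from the separated molecules, by 14.5 kcal/mol.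

Now the treatment of the low modes. Your figure becomes a barrier of 42.1 kcal/mol above the separated molecules, in free energy (low modes after Grimme, 1 atm) at ωB97M-V/def2-TZVP//B3LYP-D3(BJ)/def2-SVP in the gas phase.

Last comes the standard state. Here you have a barrier of 39.1 kcal/mol above the separated molecules, in free energy (harmonic, 1 M) at ωB97M-V/def2-TZVP//B3LYP-D3(BJ)/def2-SVP in the gas phase. With the low modes treated as well, you have a barrier of 40.2 kcal/mol above the separated molecules, in free energy (low modes after Grimme, 1 M) at ωB97M-V/def2-TZVP//B3LYP-D3(BJ)/def2-SVP in the gas phase.

Where does the step lead? The path shows a reaction energy that comes to 13.8 kcal/mol between the minima at the two ends of the path, in electronic energy at B3LYP-D3(BJ)/def2-SVP in the gas phase. The step has a reaction energy that comes to 7.2 kcal/mol between the minima at the two ends of the path, in electronic energy at ωB97M-V/def2-TZVP//B3LYP-D3(BJ)/def2-SVP in the gas phase.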